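`C/[N+:7]([O-:8])=[CH:5]/c1cccc(Cl)c1.c1coc([C:1]#[CH:4])n1`

Notes to self: one saddle point, several numbers that all get called the barrier.

On the first partner, C5 bears a hydrogen and a phenyl ring with chlorine in the meta position. Its neighbour N7 bears a methyl group and O8, with a formal plus charge on N7 and a formal minus charge on O8. On the second partner, the triple bond joins C4, which bears a hydrogen, to C1. C1 bears a five-membered ring holding an oxygen and a nitrogen, attached through the ring carbon between those two atoms.

The step as drawn: `C/[N+:7]([O-:8])=[CH:5]/c1cccc(Cl)c1.c1coc([C:1]#[CH:4])n1>>C[N:7]1[O:8][C:1](c2ncco2)=[CH:4][C@@H:5]1c1cccc(Cl)c1`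

The step drawn here, read from left to right, is a 1,3-dipolar cycloaddition of a nitrone to an alkyne.

Two bonds form, C5-C4 and O8-C1. C5-N7 drops to a single bond, and C1-C4 drops from a triple to a double bond. The product holds a five-membered ring of N7, O8, C1, C4 and C5.

How high is the barrier of this step? Which kind of energy goes into that number, and from which zero is it counted?

Unless something else is named, an energy here is an electronic energy at ωB97M-V/def2-TZVP on geometries from B3LYP-D3(BJ)/def2-SVP in the gas phase and a barrier is counted from the separated molecules.

Bare electronic energy comes first: the calculation gives a barrier of 13.7 kcal/mol at ωB97M-V/def2-TZVP//B3LYP-D3(BJ)/def2-SVP in the gas phase, in electronic energy, above the separated molecules. With zero-point energy included, the step stands at a barrier of 14.3 kcal/mol at ωB97M-V/def2-TZVP//B3LYP-D3(BJ)/def2-SVP in the gas phase, in electronic energy with zero-point energy, above the separated molecules. At B3LYP-D3(BJ)/def2-SVP in the gas phase, electronic energy with zero-point energy in place of electronic energy moves the barrier, counted from the separated molecules, by 0.6 kcal/mol: the two values count as about the same.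

The enthalpy of activation is the enthalpy of the transition state minus that of the starting point, with zero-point and thermal energy on top of the electronic energy. Enthalpy places the step at a barrier of 14.0 kcal/mol at ωB97M-V/def2-TZVP//B3LYP-D3(BJ)/def2-SVP in the gas phase, in enthalpy, above the separated molecules.

Free energy is the next kind, and here the step has a barrier of 26.6 kcal/mol at ωB97M-V/def2-TZVP//B3LYP-D3(BJ)/def2-SVP in the gas phase, in free energy (harmonic, 1 atm), above the separated molecules. At B3LYP-D3(BJ)/def2-SVP in the gas phase, free energy (harmonic, 1 atm) in place of electronic energy raises the barrier, counted from the separated molecules, by 12.9 kcal/mol. The treatment of the low modes comes next, giving a barrier of 28.1 kcal/mol at ωB97M-V/def2-TZVP//B3LYP-D3(BJ)/def2-SVP in the gas phase, in free energy (low modes after Grimme, 1 atm), above the separated molecules. The standard state is the last switch, with a barrier of 24.7 kcal/mol at ωB97M-V/def2-TZVP//B3LYP-D3(BJ)/def2-SVP in the gas phase, in free energy (harmonic, 1 M), above the separated molecules and then a barrier of 26.2 kcal/mol at ωB97M-V/def2-TZVP//B3LYP-D3(BJ)/def2-SVP in the gas phase, in free energy (low modes after Grimme, 1 M), above the separated molecules.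

Now the zero. Counted from the complex of the two partners the barrier in electronic energy at B3LYP-D3(BJ)/def2-SVP in the gas phase is 10.0 kcal/mol higher than counted from the separated molecules. One caution: in a basis of this size each partner borrows the other's basis functions once the two are close, which lowers the complex and the transition state by a few kcal/mol against the separated molecules (basis-set superposition).

Next question: what does the count look like from the complex itself?

From that minimum the climb comes to a barrier of 21.1 kcal/mol at ωB97M-V/def2-TZVP//B3LYP-D3(BJ)/def2-SVP in the gas phase, in electronic energy, above the complex of the two partners. Beside it stands a barrier of 22.9 kcal/mol at ωB97M-V/def2-TZVP//B3LYP-D3(BJ)/def2-SVP in the gas phase, in free energy (harmonic, 1 atm), above the complex of the two partners.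

Last, where the step leads.

The path ends on a -41.6 kcal/mol reaction energy at ωB97M-V/def2-TZVP//B3LYP-D3(BJ)/def2-SVP in the gas phase, in electronic energy, between the minima at the two ends of the path.

The step also has a -35.2 kcal/mol reaction energy at B3LYP-D3(BJ)/def2-SVP in the gas phase, in electronic energy, between the minima at the two ends of the path.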